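`CC(=O)OC[C:3]1=[C:9](C(F)(F)F)[C@H:2]2CC[C@@H:8]1[C:5]2=[O:4]>>CC(=O)OC[C:3]1=[CH:8]CC[CH:2]=[C:9]1C(F)(F)F.[C-:5]#[O+:4]`

`CCOC(=O)[C:3]1=[C:9](C(F)(F)F)[C@H:2]2CC[C@@H:8]1[C:5]2=[O:4]>>CCOC(=O)[C:3]1=[CH:8]CC[CH:2]=[C:9]1C(F)(F)F.[C-:5]#[O+:4]`

The two reactions shown share their class: either one, taken from left to right as drawn, is a cheletropic loss of carbon monoxide from a cyclic ketone to a diene.

One swap separates the two: C3 carries an acetoxymethyl group in the acetoxymethyl member and an ethoxycarbonyl group in the ethoxycarbonyl member. Every other atom and bond in the drawings is shared, and one description of the reacting core serves for both.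

Left-hand side, in each case: a single bridged bicyclic ketone. Its six-membered carbon ring runs C3, C9, C2, two methylene carbons, C8, and back to C3. The ring's double bond joins C3 and C9. The carbonyl carbon C5 is bonded to both C2 and C8, forming a one-atom bridge across the ring, and carries O4.

Right-hand side, in each case: two molecules, a six-membered ring diene and carbon monoxide. C2-C5 and C8-C5 are gone, and C5 and O4 now stand apart from the ring. C5-O4, a double bond in the ketone, is a triple bond in carbon monoxide. C2-C9 rises to a double bond, and C3-C8 rises to a double bond. C9-C3 drops to a single bond. No pair of atoms that is unbonded on the left is bonded on the right.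

The changed group stands on C3 on both sides, which puts it on an atom whose bonds change: C9-C3 and C3-C8 both end there. C3 is also the direct neighbour of C8, one end of a broken bond. The acetoxymethyl group joins C3 through its methylene carbon, the ethoxycarbonyl group through its carbonyl carbon.

Only the level changes; the reaction energies stay electronic and in the gas phase; reactants and products keep the structures optimised at B3LYP-D3(BJ)/def2-SVP, at whichever level their energy is computed; either member's reaction energy is a difference between the separate, relaxed molecules of the two sides: right-hand side less left-hand side; lower means more negative or less positive, and a lower member is named only where the two differ by more than 1.0 kcal/mol.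

For the reaction energy at B3LYP/def2-SVP the calculation returns 7.2 kcal/mol for the acetoxymethyl member and 5.5 kcal/mol for the ethoxycarbonyl member: a difference of 1.7 kcal/mol, and the ethoxycarbonyl member lies lower.

Taken at B3LYP-D3(BJ)/def2-SVP, the reaction energy is 12.3 kcal/mol in the acetoxymethyl member's case and 9.5 kcal/mol in the ethoxycarbonyl member's: the ethoxycarbonyl member is lower in reaction energy by 2.8 kcal/mol.

The ethoxycarbonyl member's reaction energy less the acetoxymethyl member's equals the energy of an exchange on paper, in which the ethoxycarbonyl member's reaction runs forwards and the acetoxymethyl member's backwards.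

The step from B3LYP/def2-SVP to B3LYP-D3(BJ)/def2-SVP changes the reaction energy of the acetoxymethyl member by +5.1 kcal/mol and that of the ethoxycarbonyl member by +4.0 kcal/mol; the difference reads -1.7 kcal/mol at B3LYP/def2-SVP and -2.8 kcal/mol at B3LYP-D3(BJ)/def2-SVP and so changes by 1.1 kcal/mol.

Within the class (320 counted pairs from 264 reactions), 0.2 kcal/mol is the median size of a difference's change, 3.9 kcal/mol that of a reaction energy's shift; in eight pairs out of ten the change is 0.4 kcal/mol or less; a lower member can be named at B3LYP/def2-SVP in 192 pairs: at B3LYP-D3(BJ)/def2-SVP the same member is lower in 178, the other in none, and the call is too close in 14; that count includes this pair.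

Looking ahead to the next pair of this class, the difference at B3LYP-D3(BJ)/def2-SVP can be put equal to the one at B3LYP/def2-SVP, a rule that is off by 0.4 kcal/mol or less eight times out of ten; of the 192 ranked pairs the ranking survives in 178; one reaction energy alone shifts by 3.9 kcal/mol in the median, at least double the 0.2 kcal/mol of a difference; the 0.4 kcal/mol reflects how the differences scatter, not how accurate either level is.

This pair: a change of 1.1 kcal/mol in the difference, outside the 0.4 kcal/mol that covers eight pairs in ten; the ethoxycarbonyl member stays the lower member, at B3LYP/def2-SVP and at B3LYP-D3(BJ)/def2-SVP.

How often such an estimate holds was counted on some computed cases of the class; for further cases it may hold less often.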